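`[CH2:5]=[S+:6][O-:7].C[C:2]#[C:8]C(F)(F)F`

Look at what sits on the reacting atoms. On the alkyne, C2 carries a methyl group and C8 carries a trifluoromethyl group. On the other partner, C5 is a methylene end joined to the positive sulfur S6, and S6 carries the negative oxygen O7. Here is the reaction as drawn: `[CH2:5]=[S+:6][O-:7].C[C:2]#[C:8]C(F)(F)F>>C[C:2]1=[C:8](C(F)(F)F)[O:7][S:6][CH2:5]1`. As drawn, from left to right, this step is a 1,3-dipolar cycloaddition of a sulfine (a thiocarbonyl oxide) to an alkyne.

Which bonds must change? Two bonds form, C5-C2 and O7-C8, and the product is a five-membered ring. C5-S6 drops to a single bond, and C2-C8 drops from a triple to a double bond.

What would you forecast from these structures alone? The forecaster reasoned that the trifluoromethyl group would lower the alkyne's empty pi orbital. It expected the small parent sulfine to attack that alkyne well. The forecaster judged that the barrier would be that of a reactive dipole meeting an activated alkyne. For the energy of the whole step, the forecaster reasoned that losing a triple bond and a carbon-sulfur double bond for two new single bonds would pay handsomely. It thought the weak oxygen-sulfur bond and the lost charge separation would temper the gain. The step should still run strongly downhill.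

So how high is the barrier? Fix the convention before any number: unless something else is named, an energy here is an electronic energy at ωB97M-V/def2-TZVP on geometries from B3LYP-D3(BJ)/def2-SVP in the gas phase, and a barrier is counted from the separated molecules. The calculation finds a barrier in electronic energy above the separated molecules at ωB97M-V/def2-TZVP//B3LYP-D3(BJ)/def2-SVP in the gas phase that comes to 23.1 kcal/mol. The blind forecast of 14.0 kcal/mol for the barrier in electronic energy above the separated molecules at ωB97M-V/def2-TZVP//B3LYP-D3(BJ)/def2-SVP in the gas phase was 9.1 kcal/mol too low.

Must the count begin at the separated molecules? The two partners also form a complex. From that complex you get a barrier in electronic energy above the complex of the two partners at ωB97M-V/def2-TZVP//B3LYP-D3(BJ)/def2-SVP in the gas phase that comes to 25.2 kcal/mol.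

How far apart do the two zeros lie on the geometry's own footing? Counted from the complex of the two partners the barrier in electronic energy at B3LYP-D3(BJ)/def2-SVP in the gas phase is 4.2 kcal/mol higher than counted from the separated molecules. Keep basis-set superposition in mind: with a double-zeta basis, partners that sit close use each other's basis functions, so the complex and the saddle point both come out a few kcal/mol too low relative to the separated molecules.

Now keep the geometries and change the method. On the geometries optimised at B3LYP-D3(BJ)/def2-SVP, the saddle point's and those of the minima on both sides, the barrier in electronic energy above the separated molecules in the gas phase comes to 13.4 kcal/mol at B3LYP-D3(BJ)/def2-SVP, 19.8 kcal/mol at B3LYP/6-31G(d), 13.0 kcal/mol at PBE0-D3(BJ)/def2-SVP and 23.1 kcal/mol at ωB97M-V/def2-TZVP. Going from B3LYP-D3(BJ)/def2-SVP to B3LYP/6-31G(d)//B3LYP-D3(BJ)/def2-SVP, in electronic energy in the gas phase, raises the barrier, counted from the separated molecules, by 6.4 kcal/mol. Going from B3LYP-D3(BJ)/def2-SVP to PBE0-D3(BJ)/def2-SVP//B3LYP-D3(BJ)/def2-SVP, in electronic energy in the gas phase, moves the barrier, counted from the separated molecules, by 0.4 kcal/mol, which counts as about the same.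

Last, the medium: what do the continuum models do to the same barrier? Going from the gas phase to a conductor-like polarizable continuum model of acetonitrile at B3LYP-D3(BJ)/def2-SVP, in electronic energy, raises the barrier, counted from the separated molecules, by 1.1 kcal/mol, and going from the gas phase to the SMD (solvation model based on density) continuum model of acetonitrile at B3LYP-D3(BJ)/def2-SVP, in electronic energy, moves the barrier, counted from the separated molecules, by 0.1 kcal/mol, which counts as about the same. For the second solvent, going from the gas phase to a conductor-like polarizable continuum model of toluene at B3LYP-D3(BJ)/def2-SVP, in electronic energy, moves the barrier, counted from the separated molecules, by 0.7 kcal/mol, which counts as about the same, and going from the gas phase to the SMD (solvation model based on density) continuum model of toluene at B3LYP-D3(BJ)/def2-SVP, in electronic energy, moves the barrier, counted from the separated molecules, by 0.3 kcal/mol, which counts as about the same.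

Where does the step lead? The two sides show a reaction energy in electronic energy between the separate, relaxed molecules of the two sides at ωB97M-V/def2-TZVP//B3LYP-D3(BJ)/def2-SVP in the gas phase that comes to -50.5 kcal/mol. The blind forecast of -42.0 kcal/mol for the reaction energy in electronic energy between the separate, relaxed molecules of the two sides at ωB97M-V/def2-TZVP//B3LYP-D3(BJ)/def2-SVP in the gas phase was 8.5 kcal/mol too high. The path itself ends with a reaction energy in electronic energy between the minima at the two ends of the path at ωB97M-V/def2-TZVP//B3LYP-D3(BJ)/def2-SVP in the gas phase that comes to -48.4 kcal/mol. Beside it stands a reaction energy in electronic energy between the minima at the two ends of the path at B3LYP-D3(BJ)/def2-SVP in the gas phase that comes to -58.9 kcal/mol.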